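As drawn in `FC(F)(F)[C:2]#[N+:8][O-:6].C/[CH:3]=[N:7]/c1ccccc1>>C[C@@H:3]1[O:6][N:8]=[C:2](C(F)(F)F)[N:7]1c1ccccc1`, the reacting atoms carry a trifluoromethyl group on C2, a phenyl group on N7, and a methyl group and a hydrogen on C3.

The step drawn here, read from left to right, is a 1,3-dipolar cycloaddition of a nitrile oxide to an imine.

The first molecule, `[O-:6][N+:8]#[C:2]C(F)(F)F`, is a chain of three reacting atoms: C2, N8 and O6. C2 bears the trifluoromethyl group, with its three fluorine atoms, and is joined to N8 by a triple bond. N8 carries a positive formal charge. O6, its other neighbour, carries a negative formal charge and is bonded to nothing else. The second molecule, `C/[CH:3]=[N:7]/c1ccccc1`, has no formal charges. Its C3 bears the methyl group and a hydrogen and is joined to N7 by a double bond, and N7 bears the phenyl group directly.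

Two bonds form between the molecules, and each joins an end of the three-atom chain to an end of the double bond. C2-N7 forms, which links the carbon of the chain to the nitrogen of the second molecule. O6-C3 forms, which links the oxygen of the chain to the carbon bearing the methyl group. In the same step, C2-N8 drops to a double bond and N7-C3 drops to a single bond. At the saddle point the five reacting atoms C2, N8, O6, C3 and N7 form a ring.

The product, `C[C@@H:3]1[O:6][N:8]=[C:2](C(F)(F)F)[N:7]1c1ccccc1`, holds a new five-membered ring, in which O6 stands between N8 and C3, and N7 between C2 and C3. Its C3 bears oxygen, nitrogen, methyl and hydrogen and is drawn with a defined configuration, and neither N8 nor O6 carries a formal charge.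

In this class two molecules meet at the saddle point; level, geometries and harmonic frequencies: B3LYP-D3(BJ)/def2-SVP, gas phase; both barriers count from the separated molecules. Zero-point energy is what a molecule's vibrations keep at absolute zero; a barrier takes in its change from starting point to saddle point. A correction of +0.6 kcal/mol leads from 2.0 kcal/mol in electronic energy to 2.6 kcal/mol with zero-point energy. In the 57 reactions counted for this class the median correction is +0.8 kcal/mol, four in five from +0.5 kcal/mol to +1.4 kcal/mol. A margin of 0.6 kcal/mol around the electronic barrier plus 0.8 kcal/mol took in at least four in five of these reactions: keep it for a further reaction. For this reaction the sum is 2.8 kcal/mol, the computed barrier 2.6 kcal/mol: a gap of 0.2 kcal/mol, inside the margin.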